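`C=C/[CH:6]=[N+:2](/C)[O-:5].C[C:9](C(F)(F)F)=[O:7]`

Five atoms, C6, N2, O5, C9 and O7, make up the ring in which the bonds change in `C=C/[CH:6]=[N+:2](/C)[O-:5].C[C:9](C(F)(F)F)=[O:7]>>C=C[C@H:6]1[N:2](C)[O:5][C@@:9](C)(C(F)(F)F)[O:7]1`. The step drawn here, read from left to right, is a 1,3-dipolar cycloaddition of a nitrone to a carbonyl group. In the dipole, C6 is joined to N2 by a double bond and carries a vinyl group; N2 carries a methyl group and a formal positive charge, and O5, bonded to N2, carries a formal negative charge. In the carbonyl partner, C9 is joined to O7 by a double bond and carries a methyl group and a trifluoromethyl group. Two bonds form, C6-O7 and O5-C9. C6-N2 drops to a single bond, and O7-C9 drops to a single bond. On the right of the arrow the five atoms stand in one ring with no formal charges: O5 and O7 are both bonded to C9, and N2 lies between C6 and O5. The transition state is endo: the methyl group on C9 points to the side of N2.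

What does it cost to reach the saddle point between these structures? From which starting point is that cost counted? How far does the figure move when the structures stay and the level of theory changes? And where does the step end?

For all that comes next, energies are given in electronic energy at ωB97M-V/def2-TZVP//B3LYP-D3(BJ)/def2-SVP in the gas phase and a barrier is counted from the separated molecules, unless something else is named. The calculation assigns the saddle point a barrier of 4.2 kcal/mol above the separated molecules, in electronic energy at ωB97M-V/def2-TZVP//B3LYP-D3(BJ)/def2-SVP in the gas phase. The two molecules also form a complex, which is the minimum at the reactant end of the path. That minimum is a starting point of its own, and the saddle point has a barrier of 14.0 kcal/mol above the complex of the two partners, in electronic energy at ωB97M-V/def2-TZVP//B3LYP-D3(BJ)/def2-SVP in the gas phase. The distance between the two starting points can be stated on its own. Counted from the complex of the two partners the barrier in electronic energy at B3LYP-D3(BJ)/def2-SVP in the gas phase is 12.8 kcal/mol higher than counted from the separated molecules. Keep basis-set superposition in mind: with a double-zeta basis, partners that sit close use each other's basis functions, so the complex and the saddle point both come out a few kcal/mol too low relative to the separated molecules.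

The next question is the level of theory, with every structure kept. Keeping the structures of the saddle point and of the minima on both sides as B3LYP-D3(BJ)/def2-SVP gave them, the barrier in electronic energy above the separated molecules in the gas phase is 4.0 kcal/mol at B3LYP-D3(BJ)/def2-SVP, 10.4 kcal/mol at B3LYP/6-31G(d), 10.4 kcal/mol at B3LYP-D3(BJ)/def2-TZVP, 2.2 kcal/mol at PBE0-D3(BJ)/def2-SVP and 4.2 kcal/mol at ωB97M-V/def2-TZVP. Each shift against the level of the geometries can be read singly. Going from B3LYP-D3(BJ)/def2-SVP to B3LYP/6-31G(d)//B3LYP-D3(BJ)/def2-SVP, in electronic energy in the gas phase, raises the barrier, counted from the separated molecules, by 6.4 kcal/mol. Likewise, going from B3LYP-D3(BJ)/def2-SVP to B3LYP-D3(BJ)/def2-TZVP//B3LYP-D3(BJ)/def2-SVP, in electronic energy in the gas phase, raises the barrier, counted from the separated molecules, by 6.4 kcal/mol. Against that same reference, going from B3LYP-D3(BJ)/def2-SVP to PBE0-D3(BJ)/def2-SVP//B3LYP-D3(BJ)/def2-SVP, in electronic energy in the gas phase, lowers the barrier, counted from the separated molecules, by 1.8 kcal/mol.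

There remains the other end of the path, the product `C=C[C@@H]1O[C@](C)(C(F)(F)F)ON1C`. The step has a reaction energy of -0.5 kcal/mol between the minima at the two ends of the path, in electronic energy at B3LYP-D3(BJ)/def2-SVP in the gas phase. The path has a reaction energy of -9.4 kcal/mol between the minima at the two ends of the path, in electronic energy at ωB97M-V/def2-TZVP//B3LYP-D3(BJ)/def2-SVP in the gas phase.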